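Which bonds have to be made and broken in `[CH:2]#[N+:9][CH2-:7].CCCC[C:8]#[CH:4]>>CCCC[C:8]1=[CH:4][CH2:7][N:9]=[CH:2]1`? No bond is drawn as breaking outright; the two to be made are C2-C8 and C7-C4. As drawn, from left to right, this step is a 1,3-dipolar cycloaddition of a nitrile ylide to an alkyne. The ylide `[CH:2]#[N+:9][CH2-:7]` is a chain of three heavy atoms: C2 carries one hydrogen and a triple bond to N9, N9 carries the positive charge, and C7 is a methylene end with the negative charge. The alkyne `[CH:4]#[C:8]CCCC` is terminal: C8 bears the butyl chain, and C4 bears one hydrogen. The uncharged product `CCCC[C:8]1=[CH:4][CH2:7][N:9]=[CH:2]1` holds a new five-membered ring of C8, C4, C7, N9 and C2, with C8-C4 now a double bond and a carbon-nitrogen double bond at C2. On geometries from B3LYP-D3(BJ)/def2-SVP throughout: electronic energies in the gas phase, with barriers from the separated molecules. -4.9 kcal/mol: by so much this step's barrier moves from B3LYP/def2-SVP, 12.5 kcal/mol, to B3LYP-D3(BJ)/def2-SVP, 7.6 kcal/mol. The 143 steps of its class computed alike show -6.3 kcal/mol in the median for that change, eight of ten between -9.1 kcal/mol and -5.2 kcal/mol: this step lies over the upper end of that span. For a next step of this class computed alike, add the class's median to its barrier at B3LYP/def2-SVP and allow 2.8 kcal/mol either way for the barrier at B3LYP-D3(BJ)/def2-SVP: it held in eight of ten or more of these steps. Taken as it is, this step's barrier at B3LYP/def2-SVP misses the one at B3LYP-D3(BJ)/def2-SVP by 4.9 kcal/mol; the sum with the median, 6.2 kcal/mol, is 1.4 kcal/mol off, within the allowance; the allowance is the greater distance from the median to an end of the span, so a step past the end nearer the median may still lie within it. This step does not belong to the 143 steps counted.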